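The bonds that have to be broken in `COC(=O)[C:7]1=[C:6](c2cccc(Cl)c2)[O:1][C:2](=[O:10])[C:4]1=[O:8]>>COC(=O)[C:7]([C:6](c1cccc(Cl)c1)=[O:1])=[C:4]=[O:8].[C-:2]#[O+:10]` are O1-C2 and C2-C4, and the drawn structures show the remaining changes as changes of order between atoms that stay bonded. The step drawn here, read from left to right, is a loss of carbon monoxide from a furan-2,3-dione to an alpha-oxoketene.

The reactant contains a five-membered ring, made up of O1, C2, C4, C7 and C6, with O1 as its one ring oxygen. Within this ring, C2 is a carbonyl carbon: it carries O10 as a double-bonded oxygen and has O1 and C4 as its ring neighbours. C4 is a second carbonyl carbon, carrying O8 and having C2 and C7 as its ring neighbours, and the two carbonyl groups therefore stand directly side by side. The remaining two ring atoms, C6 and C7, are joined by a carbon-carbon double bond. C6 bears the meta-chlorophenyl group and is also bonded to O1. C7 bears the methyl ester group, attached through the ester's carbonyl carbon, and this places the ester next to both C4 and C6. The aryl ring and the ester are thus the only substituents on the ring, and none of the labelled atoms carries a hydrogen.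

Breaking O1-C2 opens the ring at the oxygen, and breaking C2-C4 cuts C2 away from the carbon framework. C2 keeps O10 as its one partner, and this pair leaves as carbon monoxide, the smaller of the two products; C2-O10 rises to a triple bond. O1 stays on C6, where O1-C6 rises to a double bond, giving an aryl ketone carbonyl group at C6. C7-C6 drops to a single bond, while C4-C7 rises to a double bond. C4-O8 is drawn as a double bond on both sides of the reaction, and C4 ends up with C7 and O8 as its two partners, the carbon at the centre of the ketene unit. The larger product is open-chained. Its C7 is bonded to three carbons: C4 of the ketene, C6 of the ketone, and the carbonyl carbon of the ester group.

How far a bond has come means the share that it has made of its change in Wiberg bond order between the path's two ends; energies are electronic, at B3LYP-D3(BJ)/def2-SVP, in the gas phase, counted from the minimum at the reactant end of the path. The step has a barrier of 30.5 kcal/mol and a reaction energy of +18.0 kcal/mol. The saddle point has O1-C2 at 2.07 Å (bond order 0.24) and C2-C4 at 2.08 Å (bond order 0.36). At the saddle point the two breaking bonds have come 68% of their way on the mean; its class, 294 steps computed alike, has a median of 68%, with eight of ten from 66% to 73%: this step lies inside that span. Up to a reaction energy of +19.0 kcal/mol, their median, these steps make up the less uphill half, with saddle points at a median of 67%; the other half at 72%: in this class the bonds have come less far at the saddle points of the less uphill steps; this step is of the less uphill half. Taken class by class, 116 classes computed alike: the classes' saddle points lie at a median of 27% in the third with the most downhill median reaction energies (-107.7 kcal/mol to -31.9 kcal/mol), 40% in the middle third, 51% in the third at the uphill end (-6.0 kcal/mol to +37.8 kcal/mol); this step's class, at +19.0 kcal/mol, belongs to the last third; for related steps textbooks know this direction, the more downhill the earlier the saddle point, as the Hammond postulate. Of every 100 steps of this step's class 80 have the bond in O1-C2's place further along at the saddle point, 0 the one in C2-C4's place, and in 20 the two are level or no call can be made; in this step O1-C2 is the further along. Eight of ten or more of the steps of this step's class keep within 5 points of its median; allow for as much on a next step of the class; less far the less uphill that next step is. On the same geometries the more reliable ωB97M-V/def2-TZVP gives this step a reaction energy of +9.0 kcal/mol. At ωB97M-V/def2-TZVP the median reaction energy for this step's class would be about +12 kcal/mol in place of +19.0 kcal/mol.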